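The bonds to be made and broken can all be read from the labelled reaction `[N-:1]=[N+:8]=[O:2].CC(=O)[C:9]1=[CH:6]CCCC1>>CC(=O)[C@:9]12CCCC[C@H:6]1[N:1]=[N:8][O:2]2`. As drawn, from left to right, this step is a 1,3-dipolar cycloaddition of nitrous oxide to an alkene. Two bonds form, O2-C9 and N1-C6, and neither partner loses an atom. O2-N8 drops to a single bond, and C9-C6 drops to a single bond.

Nitrous oxide, `[N-:1]=[N+:8]=[O:2]`, is drawn as a chain of three atoms: N1 at one end with a formal negative charge, N8 in the middle with a formal positive charge, and O2 at the other end, bonded to N8 alone. Its partner, `CC(=O)[C:9]1=[CH:6]CCCC1`, is a six-membered carbon ring with one double bond, C9-C6. C9 carries an acetyl group and no hydrogen. C6 carries one hydrogen. The four remaining ring carbons are methylene groups, and the step changes no bond to them. The carbonyl group of the acetyl substituent stands one single bond away from the ring double bond.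

The oxygen end of the chain goes to the acetyl-bearing carbon, and the terminal nitrogen goes to the hydrogen-bearing carbon. In the transition state the acetyl carbonyl group is s-cis to the reacting ring double bond, and at this saddle point the reacting atoms form a ring of five atoms.

The product has a new five-membered ring, closed through oxygen and two nitrogens and fused to the carbocycle along C9-C6. C9 now bears O2 beside its acetyl group, C6 bears N1 beside its hydrogen, and both are drawn as stereocentres. A double bond links the two nitrogens as drawn, and no formal charge remains.

On geometries from B3LYP-D3(BJ)/def2-SVP throughout: electronic energies in the gas phase, with barriers from the separated molecules. This step's barrier reads 31.7 kcal/mol at B3LYP/def2-SVP and 25.2 kcal/mol at B3LYP-D3(BJ)/def2-SVP, a move by -6.5 kcal/mol. Its class, 75 steps computed alike, has a median of -5.7 kcal/mol for that change, with eight of ten from -6.5 kcal/mol to -4.7 kcal/mol: this step lies at the lower edge of that span. A next step of this class computed alike: its barrier at B3LYP/def2-SVP plus the class's median, give or take 1.0 kcal/mol, is what to expect at B3LYP-D3(BJ)/def2-SVP: it held in eight of ten or more of these steps. Held against this step: the sum, 26.0 kcal/mol, lies 0.8 kcal/mol from the barrier at B3LYP-D3(BJ)/def2-SVP, 25.2 kcal/mol: inside the allowance.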